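`C([CH:3]=[CH2:6])N(c1[c:5]nc(nc1)N)C(c1c(Cl)ccc2c(noc12)Nc1cc(C(F)(F)F)ccc1)=O`

A: How close do C3 and C5 come at the transition state of this ring closure, and how high is the climb there?

B: Draw the step for me.

A: As drawn: `C([CH:3]=[CH2:6])N(c1[c:5]nc(nc1)N)C(c1c(Cl)ccc2c(noc12)Nc1cc(C(F)(F)F)ccc1)=O>>FC(F)(F)c1cccc(Nc2c3ccc(c(C(=O)N4c5[c:5](nc(N)nc5)[C@H:3]([CH2:6])C4)c3on2)Cl)c1`

B: What kind of step do we have?

A: Read left to right, the step is a five-membered ring closure by an aryl radical onto an allyl group.

B: Read the bonds off the structures. What changes?

A: C3-C5 forms. C6-C3, a double bond in the reactant, turns into a single bond. In the product, C6 carries the radical as a methylene group outside the new ring.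

B: What sits on or next to the reacting atoms?

A: C5 carries the radical in the reactant. It stands in a ring with two nitrogens and an amino group, between one of those ring nitrogens and the carbon that bears the amide nitrogen. That amide nitrogen holds the allyl group, whose inner carbon is C3 and whose terminal carbon is C6.

B: How long is C3-C5 at the transition state, and has C6-C3 stretched there?

A: The transition state has C3-C5 at 2.20 Å at the saddle and a C6-C3 distance of 1.35 Å in the transition structure.

B: What does C6-C3 measure on either side?

A: We find C6-C3 at 1.32 Å at the path's reactant end and a C6-C3 distance of 1.48 Å at the product end.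

B: And the new bond in the product?

A: The optimised structure shows C3-C5 of length 1.53 Å at the product end.

B: Now the energy. How high is the climb?

A: For the energies, the scale is gas-phase electronic energy, from the minimum on the reactant side. The source of coordinates and energies is the neural network potential OrbMol v2. This closure has a barrier of 8.7 kcal/mol. One starting conformer underlies the barrier.

B: Where does the step finish?

A: The calculation yields a -22.6 kcal/mol reaction energy from start to end of the path. The potential aims to copy ωB97M-V/def2-TZVPD.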